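I start with the drawn structures. The first molecule is `C/[N+:5]([CH2-:8])=[CH:1]/C#N`. N5 carries a methyl group and a formal positive charge. On one side of N5 sits C8, a methylene end with a formal negative charge. On the other side sits C1, which bears one hydrogen and a cyano group. The second molecule is `C/[CH:6]=[CH:3]/C#N`. Its double bond joins C6 and C3. C6 holds a methyl group. C3 holds a cyano group.

Now the product, `C[N:5]1[CH2:8][C@H:6](C)[C@@H:3](C#N)[C@H:1]1C#N`. I walk round its ring: N5, C8, C6, C3, C1, back to N5. That is a five-membered ring. Two links in it are absent from the starting molecules. C1-C3 forms. C8-C6 forms. Both cyano-bearing carbons end up as neighbours. The methylene end is joined to the methyl-bearing carbon. C3-C6 drops to a single bond, and so does C1-N5. The formal charges on N5 and C8 are gone in the product.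

The saddle point of this step has the exo shape. Its geometry, and the geometries of the minima on both sides, were optimised at B3LYP-D3(BJ)/def2-SVP in the gas phase. Every other level is a single point on those geometries.

What do I want to know? How high is the barrier at the geometry's own level? What do the other two levels give for it? What does each give for the reaction energy? By how much does each barrier differ from the one I began with?

I fix the convention: energies are given in electronic energy at B3LYP-D3(BJ)/def2-SVP in the gas phase, unless something else is named, and a barrier is counted from the separated molecules.

Barriers come before anything else. In the calculation, on the geometries optimised at B3LYP-D3(BJ)/def2-SVP, the saddle point's and those of the minima on both sides, the barrier in electronic energy above the separated molecules in the gas phase comes to 0.6 kcal/mol at B3LYP-D3(BJ)/def2-SVP, 2.6 kcal/mol at PBE0-D3(BJ)/def2-TZVP and 5.2 kcal/mol at ωB97M-V/def2-TZVP.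

Next I take the reaction energies, in the same order of levels. The geometry's own level yields a -51.7 kcal/mol reaction energy in electronic energy between the separate, relaxed molecules of the two sides at B3LYP-D3(BJ)/def2-SVP in the gas phase. The second level in my order has a -56.5 kcal/mol reaction energy in electronic energy between the separate, relaxed molecules of the two sides at PBE0-D3(BJ)/def2-TZVP//B3LYP-D3(BJ)/def2-SVP in the gas phase. From the third level comes a -59.3 kcal/mol reaction energy in electronic energy between the separate, relaxed molecules of the two sides at ωB97M-V/def2-TZVP//B3LYP-D3(BJ)/def2-SVP in the gas phase.

Now the shifts of the barrier. Going from B3LYP-D3(BJ)/def2-SVP to PBE0-D3(BJ)/def2-TZVP//B3LYP-D3(BJ)/def2-SVP, in electronic energy in the gas phase, raises the barrier, counted from the separated molecules, by 2.0 kcal/mol. Going from B3LYP-D3(BJ)/def2-SVP to ωB97M-V/def2-TZVP//B3LYP-D3(BJ)/def2-SVP, in electronic energy in the gas phase, raises the barrier, counted from the separated molecules, by 4.6 kcal/mol.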